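Let us begin with what the board shows. On the left we write `O=[c:5]1[o:4][c:2](-c2ccccc2F)[n:8][s:1]1`, on the right `O=[c:5]1[o:4][c:2](-c2ccc(Cl)cc2)[n:8][s:1]1`. Each molecule holds a five-membered ring, and we read it round from S1 to C5, to O4, to C2, to N8 and back to S1. C5 carries the exocyclic oxygen and C2 carries the aryl group.

Now the step itself: `O=[c:5]1[o:4][c:2](-c2ccccc2F)[n:8][s:1]1>>O=[C:5]=[O:4].Fc1ccccc1[C:2]#[N+:8][S-:1]`. Reading the two sides, we see that C2-O4 breaks, S1-C5 breaks, C5-O4 rises to a double bond, and C2-N8 rises to a triple bond. Carbon dioxide leaves, and the aryl group stays on C2 with N8 and S1 attached.

The one change sits on C2, an atom that loses a bond. In the 2-fluorophenyl member, fluorine stands on the ring carbon next to the one bonded to C2. In the 4-chlorophenyl member, chlorine stands on the ring carbon opposite that one.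

The forecaster pictured an electron-poor C2 at the transition state. It expected a group that pushes density toward C2 to ease the break. The forecaster judged the distant chlorine close to neutral in its net effect. It expected the nearby fluorine to pull density away from C2, and it thought a small twist would weaken conjugation with the aryl ring. The forecaster concluded that the 4-chlorophenyl member would have the lower barrier, and it committed to a size for the gap.

What follows is electronic energy at ωB97M-V/def2-TZVP on geometries from B3LYP-D3(BJ)/def2-SVP in the gas phase wherever nothing else is named, with each barrier counted from the reactant at its lowest located minimum. The blind forecast that the 4-chlorophenyl member would have the lower barrier does not hold: the barrier in electronic energy above the reactant at its lowest located minimum at ωB97M-V/def2-TZVP//B3LYP-D3(BJ)/def2-SVP in the gas phase for the 2-fluorophenyl member, 39.8 kcal/mol, is lower than that for the 4-chlorophenyl member, 42.0 kcal/mol. The blind forecast of 1.2 kcal/mol for the gap by which the 4-chlorophenyl member would lie below the other, both barriers taken in electronic energy above the reactant at its lowest located minimum at ωB97M-V/def2-TZVP//B3LYP-D3(BJ)/def2-SVP in the gas phase, came out 3.4 kcal/mol too large. Going from one member to the other, the barrier in electronic energy above the reactant at its lowest located minimum at ωB97M-V/def2-TZVP//B3LYP-D3(BJ)/def2-SVP in the gas phase of the 2-fluorophenyl member lies 2.2 kcal/mol below that of the 4-chlorophenyl member.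

Now we look at the two transition states. By bond order is meant the Wiberg bond order in the IAO basis, at B3LYP-D3(BJ)/def2-SVP. The group stands on C2. The bond to ask about next is C2-O4, and then S1-C5. At the transition state of the 2-fluorophenyl member, S1-C5 is less advanced than C2-O4. At the transition state of the 4-chlorophenyl member, S1-C5 is less advanced than C2-O4. Setting the two members side by side, the two members are about the same in the mean share of their change in bond order that the two breaking bonds have made, the share of its change in bond order that C2-O4 has made, the share of its change in bond order that S1-C5 has made and the synchronicity, all at the transition state. As for the place on the path, the transition state is late in both members.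

The step ends with two separate molecules on the board, and there the reaction energy in electronic energy between the separate, relaxed molecules of the two sides at ωB97M-V/def2-TZVP//B3LYP-D3(BJ)/def2-SVP in the gas phase for the 4-chlorophenyl member, 22.3 kcal/mol, is higher than that for the 2-fluorophenyl member, 19.8 kcal/mol. Another pair of barriers belongs beside the first: the barrier in electronic energy above the reactant at its lowest located minimum at B3LYP-D3(BJ)/def2-SVP in the gas phase for the 2-fluorophenyl member, 32.2 kcal/mol, is lower than that for the 4-chlorophenyl member, 34.2 kcal/mol.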